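`C[Si](C)(C)C[N+:1]([CH-:2][C:6](C)=[CH2:9])=[CH2:7]>>C[Si](C)(C)C[N:1]1[CH:2]=[C:6](C)[CH2:9][CH2:7]1`

`C[C:6](=[CH2:9])[CH-:2][N+:1](c1ccc(C#N)cc1)=[CH2:7]>>C[C:6]1=[CH:2][N:1](c2ccc(C#N)cc2)[CH2:7][CH2:9]1`

The pair shown is made of two reactions of a single class: each time, from left to right as drawn, a 1,5-electrocyclisation of a C-vinyl azomethine ylide.

Same in both: the left-hand side is an open chain of five atoms, C7, N1, C2, C6, C9, with a double bond at N1-C7, a double bond at C6-C9 and a methyl group on C6. N1 carries a formal plus charge and C2 a formal minus charge. The right-hand side is a ring of five atoms, N1, C2, C6, C9, C7, and it carries no formal charges. New on the right is C7-C9, a single bond between the two ends of the chain, so the ring closes there. N1-C7 drops to a single bond, C6-C9 drops to a single bond, and C2-C6 rises to a double bond.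

The one change from member to member is the group on N1. N1 is itself an atom whose bonds change, so on both sides the group sits directly on such an atom. In the (trimethylsilyl)methyl member, N1 holds a methylene carbon, and that carbon holds the silicon with its three methyl groups. In the 4-cyanophenyl member, N1 holds a carbon of a benzene ring, and the cyano group stands para to that carbon.

Lower means further towards the negative; at 1.0 kcal/mol or less apart, two reaction energies are too close to call; reactants and products keep the structures optimised at B3LYP-D3(BJ)/def2-SVP, at whichever level their energy is computed; both reaction energies are defined alike: the difference between the reactant and the product, each at its lowest located minimum, with the left-hand side subtracted; gas phase and electronic energy are common to the four reaction energies.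

The (trimethylsilyl)methyl member has a reaction energy of -36.7 kcal/mol at B3LYP/def2-SVP, the 4-cyanophenyl member one of -49.8 kcal/mol: a difference of 13.1 kcal/mol, and the 4-cyanophenyl member lies lower.

The reaction energies at B3LYP-D3(BJ)/def2-SVP are -35.3 kcal/mol (the (trimethylsilyl)methyl member) and -49.7 kcal/mol (the 4-cyanophenyl member); the two differ by 14.4 kcal/mol, with the 4-cyanophenyl member the lower.

Run the 4-cyanophenyl member's reaction forwards and the (trimethylsilyl)methyl member's backwards, on paper: the energy of that exchange is the 4-cyanophenyl member's reaction energy less the (trimethylsilyl)methyl member's.

The (trimethylsilyl)methyl member's reaction energy shifts by +1.4 kcal/mol between B3LYP/def2-SVP and B3LYP-D3(BJ)/def2-SVP; the 4-cyanophenyl member's shifts by +0.1 kcal/mol: the difference goes from -13.1 kcal/mol to -14.4 kcal/mol, a change of 1.3 kcal/mol.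

The count for this class covers 154 pairs built from 112 reactions: by size, reaction energies shift by 0.6 kcal/mol in the median and differences change by 0.2 kcal/mol; eight in ten differences change by no more than 0.8 kcal/mol; a lower member can be named at B3LYP/def2-SVP in 129 pairs: at B3LYP-D3(BJ)/def2-SVP the same member is lower in 126, the other in none, and the call is too close in 3; this pair is one of the pairs counted for the class.

For a pair of the class that was not counted, no correction is applied: the difference at B3LYP/def2-SVP is taken over at B3LYP-D3(BJ)/def2-SVP, and eight times out of ten that misses by 0.8 kcal/mol or less; in 126 of the 129 ranked pairs the lower member stays the same; one reaction energy alone shifts by 0.6 kcal/mol in the median, at least double the 0.2 kcal/mol of a difference; whether either level is right in itself, these counts do not say.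

This pair's own difference changes by 1.3 kcal/mol between the two settings, outside the rule's 0.8 kcal/mol; and the 4-cyanophenyl member keeps the lower reaction energy from B3LYP/def2-SVP to B3LYP-D3(BJ)/def2-SVP.

How often such an estimate holds was counted on some computed cases of the class; for further cases it may hold less often.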